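The forecaster thought first of the two charged ends of the substrate, with the pyridone bridging them. Drawn in full, the step is `c1(c(nc(Cc2ccccc2)c([C@@:3]([NH2+:6]CCC)([O-:7])OC)c1C(C)=O)C)O.[nH:2]1[c:1](cccc1)=[O:5]>>[OH:7][C@:3](OC)([NH:6]CCC)c1c(C(C)=O)c(c(C)nc1Cc1ccccc1)O.c1[c:1]([n:2]ccc1)[OH:5]`. What happens here is a proton relay by way of 2-pyridone that turns a zwitterionic tetrahedral adduct into the neutral form.

What can be read off the drawing? In the substrate, C3 carries N6, O7, a methoxy group and the substituted pyridine ring. N6 bears a formal positive charge and O7 a formal negative one. In the pyridone, H2 stands on N2 and O5 is doubly bonded to C1. Two bonds break, N2-H2 and N6-H6, while two form, O7-H2 and H6-O5. In the products both formal charges are gone.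

How high should the barrier be? The forecaster reasoned that a bare alkoxide beside an ammonium centre would be badly unstabilised in the gas phase. It expected H2 and H6 to be pre-aligned between the partners. The forecaster pictured a step needing little heavy-atom reorganisation. It thought that zero-point loss in the two stretching modes would lower the barrier further, and that the free-energy correction would be minor.

How far should each of the two breaking bonds stretch? The forecaster judged the alkoxide to be the strongest base present and the ring hydrogen of the pyridone to be fairly acidic. It reasoned that the interaction of O7 with H2 should drive the event. N2-H2 should therefore be clearly stretched, with H2 lying close to the centre between N2 and O7. The carbonyl oxygen O5 was thought to be a weaker acceptor, gaining basicity only as N2 lost its proton. The forecaster concluded that N6-H6 should be stretched somewhat from its normal length.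

Both energies and geometries were taken from OrbMol v2, a neural network potential. Barriers start from the path's first minimum, as gas-phase free energy (298 K, 1 atm, Grimme's treatment of low modes); at the start of the path the molecules lie together as a single complex.

How high is the step in the calculation? For this relay the calculation yields a barrier that comes to 1.7 kcal/mol. The blind forecast of 2.5 kcal/mol for the barrier came out 0.8 kcal/mol too high. The start is one located arrangement of the partners, in one conformer, which need not be the lowest.

How do the two sides of the step compare? The comparison gives a reaction energy of -0.8 kcal/mol between the path's two minima, the products staying together as one complex.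

The bond orders are Wiberg values, by GFN2-xTB. What do these orders say at the saddle point? The two new bonds to hydrogen appear as O7-H2 with a bond order of 0.51 at the transition state and H6-O5 with a bond order of 0.17. The two bonds that break appear as N6-H6 with a bond order of 0.72 and N2-H2 with a bond order of 0.35. Around C3, the optimised structure shows C3-O7 with a bond order of 1.14 and C3-N6 with a bond order of 0.82. In the ring of the pyridone, the same structure has O5-C1 with a bond order of 1.40.

Next come the lengths of the two new bonds. H6-O5 at the saddle point, 1.53 Å, is longer than O7-H2, 1.15 Å. In the products, the computed geometry has O7-H2 of length 0.99 Å at the product end of the path and H6-O5 at 1.00 Å at the product end.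

What of the ammonium proton? The reactants show N6-H6 measuring 1.04 Å at the start of the path, and the saddle point shows N6-H6 of length 1.09 Å in the transition state. The guess of 1.12 Å for N6-H6 ended up 0.03 Å too long.

One bond remains, the one that holds the proton of the pyridone. The reactants have N2-H2 measuring 1.05 Å at the start of the path, and the saddle point has N2-H2 at 1.35 Å in the transition state. The forecast of 1.22 Å for N2-H2 ended up 0.13 Å too short. The potential approximates ωB97M-V in def2-TZVPD. The energy of the saddle point was lowered by three tenths of a kcal/mol, a shift fitted to DFT on like steps. The drawing leaves out a hydrogen bond from a hydrogen on nitrogen of the substrate to a carbonyl oxygen of the substrate, present at the saddle point.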